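On seeing `[H]/[N:4]=[CH:8]/[CH:1](C)[CH2:3][CH:5](O)O`, the forecaster pictured a ring of six atoms, H5, C5, C3, C1, C8 and N4, around which all the bonding would shift in one pericyclic event. The drawn structures fix what has to happen. H5 sits on C5, the carbon that bears two hydroxyl groups, and N4 is the imine nitrogen at the other end of the chain. N4-H5 forms, H5-C5 breaks and C1-C3 breaks. The molecule then falls apart into `C=C(O)O` and `C/C=C\N`.

The forecaster reasoned that the oxygen lone pairs on C5 would weaken the bond to the migrating hydrogen, and that they would support the double bond developing next to it. It reasoned that a nitrogen end should take up a hydrogen readily and should form a strong new bond. Both effects were expected to ease the climb. Against this, the forecaster argued that cleaving a full carbon-carbon single bond would be costly, and that the diol fragment should gain no special stabilization. The forecaster concluded that the barrier should lie above those of ordinary hydrogen transfers but below that of an all-carbon analogue.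

For the geometry, the forecaster thought that the hydrogen would sit roughly midway between carbon and nitrogen. It reasoned that the naturally tighter bond to nitrogen would be offset by the weakening of the bond to carbon, so that the two distances should come out almost equal. The changes around the ring were expected to run evenly. The forecaster judged that the transition state would be central.

The calculation locates a saddle point in which the reacting atoms form the ring of six, and the path has a single stage. The hydrogen starts with H5-C5 at 1.11 Å at the reactant end of the path, and the carbon-carbon link with C1-C3 at 1.54 Å. At the saddle point the calculation gives 1.19 Å for N4-H5 and 1.49 Å for H5-C5 and 2.10 Å for C1-C3 at the transition state. The hydrogen thus sits closer to nitrogen than to carbon, whereas the forecaster had expected the two distances to be almost equal. The hydrogen ends with N4-H5 at 1.02 Å at the product end of the path. The motion across the top has a single imaginary frequency of 1003i cm-1; within it, H5-C5 makes up 59% of the stretching of the three forming and breaking bonds in the imaginary mode, and N4-H5 makes up 38% of the stretching of the three forming and breaking bonds in the imaginary mode.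

How far has each bond changed at this point? For the electronic measures, the bond orders are of Wiberg's kind, in the IAO basis and the charges are IAO charges, at B3LYP-D3(BJ)/def2-SVP. By these measures N4-H5 has made 64% of its change in bond order at the transition state, and H5-C5 has made 64% of its change in bond order. For the carbon skeleton, C1-C3 has made 51% of its change in bond order. The calculation also gives a synchronicity of 0.93 at the transition state. The migrating atom carries a charge of 0.08 e on H5 at the reactant end of the path and then a charge of 0.18 e on H5 at the transition state.

The energies come next, and what follows is electronic energy at ωB97M-V/def2-TZVP on geometries from B3LYP-D3(BJ)/def2-SVP in the gas phase wherever nothing else is named, with each barrier counted from the minimum at the reactant end of the path. The calculation gives a 65.7 kcal/mol barrier in electronic energy above the minimum at the reactant end of the path at ωB97M-V/def2-TZVP//B3LYP-D3(BJ)/def2-SVP in the gas phase. The fragmentation itself comes with a reaction energy of 20.4 kcal/mol in electronic energy between the minima at the two ends of the path at ωB97M-V/def2-TZVP//B3LYP-D3(BJ)/def2-SVP in the gas phase.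

On the height of the barrier: the blind forecast of 37.0 kcal/mol for the barrier in electronic energy above the minimum at the reactant end of the path at ωB97M-V/def2-TZVP//B3LYP-D3(BJ)/def2-SVP in the gas phase came out 28.7 kcal/mol too low. On the new bond to nitrogen: the blind forecast of 1.34 Å for N4-H5 at the transition state came out 0.15 Å too long, which counts as a hit. On the bond from carbon to the hydrogen: the forecast of 1.36 Å for H5-C5 came out 0.13 Å too short, which counts as a hit. On the position of the saddle point along the path: the blind forecast that the transition state would be central holds: this is a central transition state.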